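Start with what you can see in the drawings, before any energy comes in. Take `Fc1ccc([C:2]#[N+:6][O-:8])cc1`. C2 carries a fluorophenyl ring and a triple bond to N6, and N6 carries O8. The formal charges are plus on N6 and minus on O8. C2 and O8 are the two outer atoms of that chain, and both are free to take a new bond. Now take the ether `COC[CH:3]=[CH2:4]`. Its double bond joins C3 and C4. What sits on them? C3 carries the methoxymethyl group and one hydrogen, while C4 is a bare methylene end. The two ends of one molecule meet the two ends of the other, and the product ring has five atoms.

The two molecules can join in two ways, and this is the fork. On the substituted carbon at carbon path, `Fc1ccc([C:2]#[N+:6][O-:8])cc1.COC[CH:3]=[CH2:4]>>COC[C@H:3]1[C:2](c2ccc(F)cc2)=[N:6][O:8][CH2:4]1`, C2-C3 and O8-C4 form. On the substituted carbon at oxygen path, `Fc1ccc([C:2]#[N+:6][O-:8])cc1.COC[CH:3]=[CH2:4]>>COC[C@@H:3]1[O:8][N:6]=[C:2](c2ccc(F)cc2)[CH2:4]1`, C2-C4 and O8-C3 form. Each path makes two new bonds, and on each path C3-C4 drops to a single bond. The drawn triple bond C2-N6 ends up as a double bond in both products. The methoxymethyl group stands next to C2 in one product ring and next to O8 in the other.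

What is open? How far has each path come at its transition state, how high is each barrier from the shared zero, and what sets the two transition states apart?

Begin with the saddle points, and note that the charges are IAO charges and the bond orders are of Wiberg's kind, in the IAO basis, at B3LYP-D3(BJ)/def2-SVP. How far along are they? In the calculation, the transition state is early in both paths. What happens at the two carbons of the ether? The substituted carbon at carbon path shows a charge of -0.16 e on C3 at the transition state of the substituted carbon at carbon path beside a charge of -0.24 e on C4. The substituted carbon at oxygen path shows a charge of -0.31 e on C4 at the transition state of the substituted carbon at oxygen path beside a charge of -0.10 e on C3.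

Now for the heights. From here on, energies are given in electronic energy at ωB97M-V/def2-TZVP//B3LYP-D3(BJ)/def2-SVP in the gas phase, unless something else is named, and a barrier is counted from the separated molecules. How high is each barrier? The calculation finds that going from the substituted carbon at oxygen path to the substituted carbon at carbon path raises the barrier in electronic energy above the separated molecules at ωB97M-V/def2-TZVP//B3LYP-D3(BJ)/def2-SVP in the gas phase by 1.4 kcal/mol, from 12.9 kcal/mol to 14.3 kcal/mol. The substituted carbon at oxygen path is favoured over the substituted carbon at carbon path, of the paths computed.

What do the two transition states share? You can see that the two paths are about the same in the mean share of their change in bond order that the two forming bonds have made, the charge on C2 and the charge on O8, all at the transition state. And where do they part? Look at how evenly the two new bonds are made: the synchronicity at the transition state of the substituted carbon at oxygen path, 0.86, is smaller than that at the transition state of the substituted carbon at carbon path, 0.93.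

What about the products? Here the reaction energy in electronic energy between the separate, relaxed molecules of the two sides at ωB97M-V/def2-TZVP//B3LYP-D3(BJ)/def2-SVP in the gas phase on the substituted carbon at oxygen path, -51.6 kcal/mol, and that on the substituted carbon at carbon path, -50.8 kcal/mol, are about the same.

How far does the gap hang on the method? Set the two barriers you already have beside this comparison: the barrier in electronic energy above the separated molecules at B3LYP-D3(BJ)/def2-SVP in the gas phase on the substituted carbon at oxygen path, 8.3 kcal/mol, and that on the substituted carbon at carbon path, 8.7 kcal/mol, are about the same.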